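The task is to trace the reaction `C[C:2]#[N+:5][CH2-:9].FC(F)[C:8]1=[CH:6]CCC1>>C[C:2]1=[N:5][CH2:9][C@:8]2(C(F)F)CCC[C@H:6]12` along its path, from the two reactants to the product.

Two bonds have to be made, C2-C6 and C9-C8, and the drawing marks no bond as broken outright. C6-C8 drops to a single bond, and C2-N5 drops from a triple to a double bond. As drawn, from left to right, this step is a 1,3-dipolar cycloaddition of a nitrile ylide to an alkene.

Three atoms make up the reacting chain of the first molecule: C2, N5 and C9. C2 carries a methyl group. N5 bears the formal positive charge, and C9, a methylene end, bears the formal negative charge. The second molecule is a five-membered carbon ring with a double bond between C6 and C8. C8 bears the difluoromethyl group, and C6 bears one hydrogen. C2 is to bond to C6, and C9 to C8, so the two ends of the chain add across the two carbons of that double bond. N5 stands between C2 and C9 on both sides of the arrow. The product holds two five-membered rings that share one bond. C6 and C8 are the two atoms of that shared bond, and both are stereocentres as drawn. The methyl group and the difluoromethyl group keep their places on C2 and C8.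

Here energies are given in electronic energy at B3LYP-D3(BJ)/def2-SVP in the gas phase and a barrier is counted from the complex of the two partners, unless something else is named. Charges are IAO charges and bond orders are Wiberg bond orders in the IAO basis.

Where does the transition state lie? The transition state lies at 37% of the stretch of the path in which the bonds change. To see the atoms there, take the two distances C2-C6 and C9-C8. Once 37% of the stretch of the path in which the bonds change lies behind, the electronic energy at B3LYP-D3(BJ)/def2-SVP in the gas phase has come to 7.8 kcal/mol above the complex of the two partners; C2-C6 measures 2.42 Å (bond order 0.23), C9-C8 measures 2.58 Å (0.19).

How high is the barrier? The calculation gives a barrier of 7.8 kcal/mol at B3LYP-D3(BJ)/def2-SVP in the gas phase, in electronic energy, above the complex of the two partners. Beside it stands a barrier of 9.5 kcal/mol at ωB97M-V/def2-TZVP//B3LYP-D3(BJ)/def2-SVP in the gas phase, in electronic energy, above the complex of the two partners.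

Which of C2-C6 and C9-C8 has come further at the transition state? At the transition state, C2-C6 and C9-C8 are about equally far along. Is this transition state early or late? At the transition state the two forming bonds stand, on average, at 21% of their change in bond order; under 40% counts as early and over 60% as late, so it is early; the per cent of the stretch measures something else, the place on the way.

Do C2-C6 and C9-C8 change together or one after the other? Along the path C2-C6 and C9-C8 change together. The path has a single stage. Where on the path is each of them half changed? C2-C6 is half changed at 56% of the stretch of the path in which the bonds change, and C9-C8 is half changed at 59% of that stretch.

Turn again to C2-C6 and C9-C8. Once 97% of the stretch of the path in which the bonds change lies behind, the electronic energy at B3LYP-D3(BJ)/def2-SVP in the gas phase has come to 47.4 kcal/mol below the complex of the two partners; C2-C6 measures 1.71 Å (bond order 0.92), C9-C8 measures 1.72 Å (0.90). At 97% of that stretch the path is not yet at its end: the energy there lies 20.3 kcal/mol above the minimum at the product end of the path. The step has a reaction energy of -67.7 kcal/mol at B3LYP-D3(BJ)/def2-SVP in the gas phase, in electronic energy, between the minima at the two ends of the path. For steps of this kind the more reliable ωB97M-V/def2-TZVP puts the reaction energy about 8 kcal/mol lower than B3LYP-D3(BJ)/def2-SVP does, which would make it about -76 kcal/mol for this step.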